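`C[C:3](=O)[C:8](C)(C)[CH2:5][OH:9]`

Question: what does replacing the hydrogen on C3 by a methyl group do to the barrier and to the transition state of this fragmentation?

The bonds change in a ring of four atoms: C3, C8, C5 and O9. In the methyl member the reaction is `C[C:3](=O)[C:8](C)(C)[CH2:5][OH:9]>>C[C:8](C)=[CH2:5].C[C:3](=O)[OH:9]`, in the hydrogen member `C[C:8](C)([CH:3]=O)[CH2:5][OH:9]>>C[C:8](C)=[CH2:5].O=[CH:3][OH:9]`. In each reactant the carbonyl carbon C3 and the methylene carbon C5 are both bonded to the quaternary carbon C8, and C5 carries the hydroxyl oxygen O9. Between reactant and products C3-O9 forms, C8-C3 breaks and C5-O9 breaks, and C8-C5 rises to a double bond. The products are the alkene `C=C(C)C` and a carboxylic acid, `CC(=O)O` or `O=CO`.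

The varied group sits on C3 itself, an atom that gains one bond and gives up another. Two of the changing bonds end on that atom; C5-O9 does not touch it. How high is the barrier in each member? Which distances at the saddle point differ between the two?

For the energies, barriers are counted from the reactant as the data set optimised it on its own; unless something else is named they are given in electronic energy, in the gas phase, at B3LYP-D3/TZVP. The energies are the RGD1 data set's own, at B3LYP-D3/TZVP; the set assigned each saddle point to its reaction with a trained classifier and reports no path followed from any of them at a DFT level; bond orders and charges are ours, at B3LYP-D3(BJ)/def2-SVP on the data set's geometries. The calculation gives the effect of the change directly: going from the hydrogen member to the methyl member raises the barrier in electronic energy at B3LYP-D3/TZVP in the gas phase (above the reactant as the data set optimised it on its own) by 1.4 kcal/mol, from 59.7 kcal/mol to 61.1 kcal/mol.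

Now the two bonds at C3. For the breaking one the calculation finds that C8-C3 at the transition state of the hydrogen member, 1.85 Å, is shorter than that bond at the transition state of the methyl member, 1.95 Å. For the forming one it finds that C3-O9 at the transition state of the hydrogen member, 1.63 Å, is shorter than that bond at the transition state of the methyl member, 1.68 Å.

How far has each bond changed at the saddle point? Here the bond orders are of Wiberg's kind, in the IAO basis, at B3LYP-D3(BJ)/def2-SVP on the data set's geometries. On the overall position, the transition state is central in both members. Within the ring, C5-O9 is further along than C8-C3 at the transition state of the hydrogen member, and at the transition state of the hydrogen member, C5-O9 and C3-O9 are about equally far along. For the remaining quantities, the two members are about the same in the C5-O9 distance, the mean share of their change in bond order that the three forming and breaking bonds have made and the synchronicity, all at the transition state.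

Where does the step come out in energy? The calculation finds that the reaction energy in electronic energy at B3LYP-D3/TZVP in the gas phase (between the molecules of the two sides, each as the data set optimised it on its own) for the hydrogen member, 6.6 kcal/mol, and that for the methyl member, 6.3 kcal/mol, are about the same.

Which distance at the transition state goes with the barrier in this pair?

In this pair the lower barrier in electronic energy at B3LYP-D3/TZVP in the gas phase goes with the shorter C8-C3 distance at the transition state.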